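I start with what is on the page: `CC(=O)[N-:8]/[N+:6](C)=[N:5]/C.C/[CH:3]=[CH:7]/OC(F)(F)F>>CC(=O)[N:8]1[N:6](C)[N:5](C)[C@H:3](C)[C@H:7]1OC(F)(F)F`. N8 carries an acetyl group. N5 and N6 each carry a methyl group. N6 sits between N5 and N8. On the alkene, C3 carries a methyl group and C7 carries a trifluoromethoxy group. N8 has the formal negative charge and N6 the formal positive charge.

As drawn, from left to right, this step is a 1,3-dipolar cycloaddition of an azimine to an alkene. Partner A is `C/[N:5]=[N+:6](\C)[N-:8]C(C)=O`, which bears N5, N6 and N8, and partner B is `C/[CH:3]=[CH:7]/OC(F)(F)F`, which bears C3 and C7.

Now the bookkeeping. N5-C3 forms. N8-C7 forms. C3-C7 drops to a single bond. N5-N6 drops to a single bond. The product carries a five-membered ring.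

Which new bond should move first? The forecaster reasoned that the oxygen on C7 would push density onto C3. It reasoned that C3 would then be the nucleophilic end of the alkene. The forecaster thought the acetyl group would pull charge off N8 and weaken it as a nucleophile. It assumed that the empty orbital of the dipole would sit mainly on N5. The main interaction should then join the filled orbital of the alkene at C3 to that empty orbital at N5. N5-C3 should be clearly ahead of N8-C7 at the transition state. The forecaster expected a short forming distance for N5-C3 and a clearly longer one for N8-C7.

How high should the step be? The forecaster judged azimines to be reactive dipoles with well-matched electronic demand. It expected the entropy lost by two molecules joining to add to the barrier in free energy.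

I turn to the saddle point. By bond order is meant the Wiberg bond order in the IAO basis, by charge the IAO charge, at B3LYP-D3(BJ)/def2-SVP. The optimised structure has lengths of 2.16 Å for N5-C3 and 2.16 Å for N8-C7 at the transition state. The forecast of 2.05 Å for N5-C3 came out 0.11 Å too short, which counts as a hit. On the other new bond, the forecast of 2.40 Å for N8-C7 came out 0.24 Å too long. The sequence: the blind forecast that N5-C3 would be further along than N8-C7 at the transition state does not hold: N5-C3 and N8-C7 are about equally far along at the transition state. Along the path N5-C3 and N8-C7 change together, and the path has a single stage.

I want the bond orders next. The saddle point has an N5-C3 bond order of 0.36 at the transition state and an N8-C7 bond order of 0.32. The old framework shows a C3-C7 bond order of 1.48, an N5-N6 bond order of 1.31 and an N6-N8 bond order of 1.22. How far along is that? On average the two forming bonds stand at 34% of their change in bond order, and the transition state is early.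

Which partner gives up charge? Partner B has given up 0.06 e of charge at the transition state, and partner A has taken up 0.06 e of charge at the transition state.

Now I need energies. Unless something else is named, an energy here is a free energy (low modes after Grimme, 1 M) at ωB97M-V/def2-TZVP on geometries from B3LYP-D3(BJ)/def2-SVP in the gas phase, and a barrier is counted from the separated molecules. What does it cost to bend each partner into shape? The electronic distortion energy of partner B at B3LYP-D3(BJ)/def2-SVP in the gas phase, 8.9 kcal/mol, is smaller than that of partner A, 13.8 kcal/mol. The contact between the two brings an electronic interaction energy of -22.7 kcal/mol between the two distorted partners at the transition state at B3LYP-D3(BJ)/def2-SVP in the gas phase.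

How high is the step, then? In the calculation, the climb comes to a barrier of 22.3 kcal/mol in free energy (low modes after Grimme, 1 M) above the separated molecules at ωB97M-V/def2-TZVP//B3LYP-D3(BJ)/def2-SVP in the gas phase. The blind forecast of 27.0 kcal/mol for the barrier in free energy (low modes after Grimme, 1 M) above the separated molecules at ωB97M-V/def2-TZVP//B3LYP-D3(BJ)/def2-SVP in the gas phase came out 4.7 kcal/mol too high.

Where does it end? The step finishes at a -35.8 kcal/mol reaction energy in free energy (low modes after Grimme, 1 M) between the separate, relaxed molecules of the two sides at ωB97M-V/def2-TZVP//B3LYP-D3(BJ)/def2-SVP in the gas phase.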